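`C[C:9](=[O:7])[N:8](C)[Si:1](C)(C)c1ccoc1>>C/[C:9]([O:7][Si:1](C)(C)c1ccoc1)=[N:8]\C`

`C[C:9](=[O:7])[N:8](C)[Si:1](C)(C)C(F)(F)F>>C/[C:9]([O:7][Si:1](C)(C)C(F)(F)F)=[N:8]\C`

Read from left to right, both reactions drawn here are of one class: each is a 1,3-shift of a silyl group from nitrogen to oxygen.

The single change between the two structures is the group on Si1: a 3-furyl group in the 3-furyl member, a trifluoromethyl group in the trifluoromethyl member. The 3-furyl group is a five-membered ring with one oxygen atom in it; the trifluoromethyl group is one carbon bearing three fluorine atoms. Each reactant is an acetamide: the carbonyl carbon C9 carries a methyl group and a double bond to O7, and the amide nitrogen N8 carries a methyl group and the silyl group. That silyl group is Si1 with two methyl groups and the varied group. In both members the Si1-O7 bond forms and the Si1-N8 bond breaks. The N8-C9 bond rises to a double bond, and the C9-O7 bond drops to a single bond. The varied group is bonded directly to Si1, the atom that trades N8 for O7, and its own bond to silicon is drawn unchanged on both sides. Each product has C9 bearing its methyl group, with a double bond to N8, which keeps its own methyl group, and a single bond to O7, which now holds the silyl group.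

At 1.0 kcal/mol or less a gap counts as too close to call; all barriers here come from one level, B3LYP-D3(BJ)/def2-SVP, in the gas phase; each structure is optimised at B3LYP-D3(BJ)/def2-SVP, and the harmonic frequencies are computed on it at the same level; the zero of both barriers is the reactant at its lowest located minimum; for the free energies every molecule counts as an ideal gas at 1 atm and 298.15 K.

In electronic energy one finds a barrier of 18.3 kcal/mol for the 3-furyl member and of 15.8 kcal/mol for the trifluoromethyl member: the two lie 2.5 kcal/mol apart, and the trifluoromethyl member has the lower barrier.

In free energy the barrier is 16.5 kcal/mol for the 3-furyl member and 15.7 kcal/mol for the trifluoromethyl member: the two lie 0.8 kcal/mol apart, too close to call.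

Between electronic energy and free energy the two barriers move by -1.8 kcal/mol (the 3-furyl member) and -0.1 kcal/mol (the trifluoromethyl member); taken as the trifluoromethyl member's barrier less the 3-furyl member's, the gap is -2.5 kcal/mol in electronic energy and -0.8 kcal/mol in free energy, a move of 1.7 kcal/mol.

Over 236 counted pairs, made of 163 reactions of this class, the sizes of the moves have these medians: 0.6 kcal/mol for a barrier, 0.5 kcal/mol for a gap; for eight of ten gaps the move is 1.2 kcal/mol or less; of the 158 pairs with a called gap in electronic energy the order is the same in free energy for 127, the other way round for 2 and too close to call for 29; the class's count takes in this pair too.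

For a further pair of this class, the gap in free energy is estimated as the gap in electronic energy, plus or minus 1.2 kcal/mol in eight cases of ten; a barrier by itself moves by 0.6 kcal/mol in the median, more than a gap (0.5 kcal/mol) but less than twice as far; what is counted is what the change of the kind of energy does to a pair's gap, not the error of the harmonic treatment.

Worked on this pair: a move of 1.7 kcal/mol, beyond the allowance of 1.2 kcal/mol; and the order that is called in electronic energy cannot be called in free energy.

How often such an estimate holds was counted on some computed cases of the class; for further cases it may hold less often.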